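`C[c:3]1[n:9]o[c:8](N)[cH:1]1`

A methyl group sits on C3, a hydrogen on C1 and an amino group on C8 in the step drawn as `C[c:3]1[n:9]o[c:8](N)[cH:1]1>>C[C:3]1=[CH:1][C:8]2(N)O[N:9]12`. In this step, as in every member of its class, a carbon-nitrogen bond forms, an aromatic carbon-carbon bond becomes a double bond, an aromatic carbon-carbon bond becomes a single bond, an aromatic carbon-nitrogen bond becomes a single bond, an aromatic carbon-oxygen bond becomes a single bond and an aromatic nitrogen-oxygen bond becomes a single bond; the members are steps that start from one molecule, all from two public data sets and recomputed here. The sorting looks at the changing bonds and at which of them share an atom, at nothing beyond in the molecule; the members hold up to 10 non-hydrogen atoms. The reactant is an isoxazole, a five-membered aromatic ring in which C1 stands between C3 and C8, N9 is bonded to C3, and the ring oxygen links N9 to C8. N9 and C8 share no bond as drawn, and each is bonded to that oxygen. Reactant and product are isomers, and neither carries a formal charge. The new bond of the step is C8-N9. C8-C1 drops to a single bond, C3-N9 drops to a single bond, and C3-C1 rises to a double bond. The product is a fused bicycle with no aromatic ring: the C8-N9 bond is shared by a three-membered ring of C8, the oxygen and N9, and a four-membered ring of C8, C1, C3 and N9. C8 now bears four single bonds, to the amino group, the oxygen, C1 and N9, and N9 bears three, to C3, C8 and the oxygen. Counted from the minimum at the reactant end of the path: electronic energies, gas phase, geometries from B3LYP-D3(BJ)/def2-SVP throughout. This step's barrier is 80.4 kcal/mol at B3LYP-D3(BJ)/def2-SVP and 76.8 kcal/mol at ωB97M-V/def2-TZVP: it moves by -3.6 kcal/mol. For that change the class's median is -3.3 kcal/mol over 33 steps computed alike; eight of ten lie between -4.0 kcal/mol and -2.8 kcal/mol; this step lies inside that span. For a next step computed alike expect the barrier at ωB97M-V/def2-TZVP within 0.7 kcal/mol of its barrier at B3LYP-D3(BJ)/def2-SVP plus the class's median: eight of ten or more of the counted steps lay inside. This step's own barriers, 80.4 kcal/mol at B3LYP-D3(BJ)/def2-SVP and 76.8 kcal/mol at ωB97M-V/def2-TZVP, differ by 3.6 kcal/mol; adding the median gives 77.1 kcal/mol and leaves 0.3 kcal/mol: within the allowance. The 33 steps counted include this step.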